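The bonds that have to be made and broken are named by the atom labels of the reaction as drawn: `CN(C)C(=O)[C@H:1]([CH3:3])[O:5][C:8](C(F)(F)F)=[O:9]>>CN(C)C(=O)[CH:1]=[CH2:3].FC(F)(F)[C:8](=[O:5])[OH:9]`. The step drawn here, read from left to right, is an ester pyrolysis (syn elimination of an acid from a carboxylic or carbonic ester). The reactant `[CH3:3][C@H:1]([O:5][C:8](=[O:9])C(F)(F)F)C(=O)N(C)C` is a single molecule, an ester of trifluoroacetic acid. On its alkyl side stands a chain of three carbons. The central carbon, C1, is a stereocentre that carries one hydrogen, the ester oxygen O5, the methyl carbon C3 and the carbonyl carbon of a dimethylamide group. H3 is one of the three hydrogens on C3. On the acyl side stands C8, which bears the trifluoromethyl group, the carbonyl oxygen O9 and the single-bonded O5. One bond forms, H3-O9, and two bonds break, H3-C3 and C1-O5. C3-C1 rises to a double bond. O5-C8 rises to a double bond, and C8-O9 drops to a single bond. At the saddle point the reacting atoms H3, C3, C1, O5, C8 and O9 form a ring of six atoms, and the amide carbonyl group is s-cis to the forming C3-C1 double bond. The dimethylamide group stays on C1, and the trifluoromethyl group stays on C8. What is new in `[CH2:3]=[CH:1]C(=O)N(C)C` is the double bond between C1 and C3, with C3 a methylene end and C1 bearing one hydrogen beside the amide carbonyl carbon; the stereocentre at C1 is gone. What is new in `[O:5]=[C:8]([OH:9])C(F)(F)F`, trifluoroacetic acid, is the hydroxyl hydrogen (the former H3) on O9, with O5 now the carbonyl oxygen. On geometries from B3LYP-D3(BJ)/def2-SVP throughout: electronic energies in the gas phase, with barriers from the reactant at its lowest located minimum. 50.0 kcal/mol at M06-2X/def2-TZVP, 47.3 kcal/mol at ωB97M-V/def2-TZVP: this step's barrier moves by -2.7 kcal/mol between the two. The class's own record, 151 steps computed alike: a median move of -2.5 kcal/mol, eight of ten from -2.8 kcal/mol to -1.5 kcal/mol: this step lies inside that span. For a next step of this class computed alike: add the class's median to the barrier at M06-2X/def2-TZVP and allow for 1.0 kcal/mol: in eight of ten or more of these steps the sum lay that near the barrier at ωB97M-V/def2-TZVP. This step's own sum, 47.5 kcal/mol, misses its barrier at ωB97M-V/def2-TZVP by 0.2 kcal/mol: within the allowance; taken as it is, the barrier at M06-2X/def2-TZVP misses that at ωB97M-V/def2-TZVP by 2.7 kcal/mol; this step is one of the 151 steps counted.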